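Read as drawn, the step `Cc1cc(-c2ccc(Br)cc2)c[n:6][c:5]1[N:9]=[N+:4]=[N-:7]>>Cc1cc(-c2ccc(Br)cc2)c[n:6]2[c:5]1[n:9][n:4][n:7]2` places an azide group on C5, and C5 is bonded to the ring nitrogen N6. The ring carbon on the other side of C5 carries a methyl group, and a para-bromophenyl group stands two ring atoms from N6. The azide chain runs from C5 through N9 and N4 to N7, its end atom; N4 carries the formal positive charge and N7 the formal negative one. N6-N7 is the new bond. The product as drawn has a five-membered ring fused to the six-membered one.

The step drawn here, read from left to right, is an azide-tetrazole ring closure.

The saddle point and the minima on both sides were optimised at B3LYP-D3(BJ)/def2-SVP, and every other level discussed here is a single point on those structures. How high is the barrier to forming N6-N7, how far does that number differ from level to level, and on which side of zero does the reaction energy lie at each level? In what follows, energies are given in electronic energy at B3LYP-D3(BJ)/def2-SVP in the gas phase and a barrier is counted from the reactant at its lowest located minimum, unless something else is named.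

The reference for this ring closure is a 20.0 kcal/mol barrier at B3LYP-D3(BJ)/def2-SVP in the gas phase, in electronic energy, above the reactant at its lowest located minimum. Two single points change only the basis set. One of them gives a 17.4 kcal/mol barrier at B3LYP-D3(BJ)/6-31G(d)//B3LYP-D3(BJ)/def2-SVP in the gas phase, in electronic energy, above the reactant at its lowest located minimum. The other gives a 19.9 kcal/mol barrier at B3LYP-D3(BJ)/def2-TZVP//B3LYP-D3(BJ)/def2-SVP in the gas phase, in electronic energy, above the reactant at its lowest located minimum. A second functional then enters, with the same two basis sets. Its first single point yields a 20.9 kcal/mol barrier at M06-2X/6-31G(d)//B3LYP-D3(BJ)/def2-SVP in the gas phase, in electronic energy, above the reactant at its lowest located minimum. Its second yields a 23.2 kcal/mol barrier at M06-2X/def2-TZVP//B3LYP-D3(BJ)/def2-SVP in the gas phase, in electronic energy, above the reactant at its lowest located minimum. A third functional remains, on the basis set of the optimisation, and the calculation assigns it a 21.4 kcal/mol barrier at ωB97X-D/def2-SVP//B3LYP-D3(BJ)/def2-SVP in the gas phase, in electronic energy, above the reactant at its lowest located minimum.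

Now the reaction energies, taken in the same order. The reference level has a 0.8 kcal/mol reaction energy at B3LYP-D3(BJ)/def2-SVP in the gas phase, in electronic energy, between the reactant and the product, each at its lowest located minimum. The two basis-set changes come next, with a -2.5 kcal/mol reaction energy at B3LYP-D3(BJ)/6-31G(d)//B3LYP-D3(BJ)/def2-SVP in the gas phase, in electronic energy, between the reactant and the product, each at its lowest located minimum. Its partner is a 0.6 kcal/mol reaction energy at B3LYP-D3(BJ)/def2-TZVP//B3LYP-D3(BJ)/def2-SVP in the gas phase, in electronic energy, between the reactant and the product, each at its lowest located minimum. For the second functional, the computed value is a -5.3 kcal/mol reaction energy at M06-2X/6-31G(d)//B3LYP-D3(BJ)/def2-SVP in the gas phase, in electronic energy, between the reactant and the product, each at its lowest located minimum. On its other basis set stands a -2.7 kcal/mol reaction energy at M06-2X/def2-TZVP//B3LYP-D3(BJ)/def2-SVP in the gas phase, in electronic energy, between the reactant and the product, each at its lowest located minimum. The third functional closes the series with a -3.5 kcal/mol reaction energy at ωB97X-D/def2-SVP//B3LYP-D3(BJ)/def2-SVP in the gas phase, in electronic energy, between the reactant and the product, each at its lowest located minimum.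

What remains is the distance of each barrier from the reference, level by level. For the opening basis-set change, with B3LYP-D3(BJ)/def2-SVP as the reference, B3LYP-D3(BJ)/6-31G(d)//B3LYP-D3(BJ)/def2-SVP gives a barrier, counted from the reactant at its lowest located minimum, that is 2.6 kcal/mol lower, in electronic energy in the gas phase. For its partner, with B3LYP-D3(BJ)/def2-SVP as the reference, B3LYP-D3(BJ)/def2-TZVP//B3LYP-D3(BJ)/def2-SVP moves the barrier, counted from the reactant at its lowest located minimum, by no more than 0.1 kcal/mol, in electronic energy in the gas phase: the two values count as about the same. Turning to the second functional, with B3LYP-D3(BJ)/def2-SVP as the reference, M06-2X/6-31G(d)//B3LYP-D3(BJ)/def2-SVP moves the barrier, counted from the reactant at its lowest located minimum, by no more than 0.9 kcal/mol, in electronic energy in the gas phase: the two values count as about the same. On its other basis set, with B3LYP-D3(BJ)/def2-SVP as the reference, M06-2X/def2-TZVP//B3LYP-D3(BJ)/def2-SVP gives a barrier, counted from the reactant at its lowest located minimum, that is 3.2 kcal/mol higher, in electronic energy in the gas phase. Finally, with B3LYP-D3(BJ)/def2-SVP as the reference, ωB97X-D/def2-SVP//B3LYP-D3(BJ)/def2-SVP gives a barrier, counted from the reactant at its lowest located minimum, that is 1.4 kcal/mol higher, in electronic energy in the gas phase.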